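`C[SiH:4](C)[CH2:5]/[CH:6]=[CH:2]/c1ccc(C#N)cc1`

Si4-C2 has to form and Si4-C5 has to break in `C[SiH:4](C)[CH2:5]/[CH:6]=[CH:2]/c1ccc(C#N)cc1>>C[SiH:4](C)[C@H:2](c1ccc(C#N)cc1)[CH:6]=[CH2:5]`. C5-C6 rises to a double bond and C6-C2 drops to a single bond. The silicon carries its two methyl groups and its hydrogen along, and C2 keeps the aryl ring with the cyano group. As drawn, from left to right, this step is a 1,3-silyl shift of an allylsilane.

Open points for my later self: how high is the saddle point between these two structures, how much does that number depend on the kind of energy quoted, and from where is it counted?

Barriers are counted from the reactant at its lowest located minimum; unless something else is named they are given in electronic energy, in the gas phase, at ωB97M-V/def2-TZVP//B3LYP-D3(BJ)/def2-SVP. On that convention the calculation gives a barrier in electronic energy above the reactant at its lowest located minimum at ωB97M-V/def2-TZVP//B3LYP-D3(BJ)/def2-SVP in the gas phase that comes to 46.5 kcal/mol.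

Now the kinds of energy, one at a time. Zero-point energy comes in next, and the step has a barrier in electronic energy with zero-point energy above the reactant at its lowest located minimum at ωB97M-V/def2-TZVP//B3LYP-D3(BJ)/def2-SVP in the gas phase that comes to 45.6 kcal/mol. Going from electronic energy to electronic energy with zero-point energy at B3LYP-D3(BJ)/def2-SVP in the gas phase moves the barrier, counted from the reactant at its lowest located minimum, by 0.9 kcal/mol, which counts as about the same. Enthalpy is the next stop, with a barrier in enthalpy above the reactant at its lowest located minimum at ωB97M-V/def2-TZVP//B3LYP-D3(BJ)/def2-SVP in the gas phase that comes to 45.1 kcal/mol. Going from electronic energy to enthalpy at B3LYP-D3(BJ)/def2-SVP in the gas phase lowers the barrier, counted from the reactant at its lowest located minimum, by 1.4 kcal/mol.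

The free energy of activation is the enthalpy of activation minus temperature times the entropy of activation, the quantity that enters a rate expression. For this saddle point the calculation puts it as a barrier in free energy (harmonic, 1 atm) above the reactant at its lowest located minimum at ωB97M-V/def2-TZVP//B3LYP-D3(BJ)/def2-SVP in the gas phase that comes to 47.5 kcal/mol. Going from electronic energy to free energy (harmonic, 1 atm) at B3LYP-D3(BJ)/def2-SVP in the gas phase moves the barrier, counted from the reactant at its lowest located minimum, by 0.9 kcal/mol, which counts as about the same. The low modes are the next thing to vary, and the treatment after Grimme yields a barrier in free energy (low modes after Grimme, 1 atm) above the reactant at its lowest located minimum at ωB97M-V/def2-TZVP//B3LYP-D3(BJ)/def2-SVP in the gas phase that comes to 46.6 kcal/mol. Going from electronic energy to free energy (low modes after Grimme, 1 atm) at B3LYP-D3(BJ)/def2-SVP in the gas phase moves the barrier, counted from the reactant at its lowest located minimum, by 0.1 kcal/mol, which counts as about the same. The standard state comes at the end of this walk. The molar state brings a barrier in free energy (harmonic, 1 M) above the reactant at its lowest located minimum at ωB97M-V/def2-TZVP//B3LYP-D3(BJ)/def2-SVP in the gas phase that comes to 47.5 kcal/mol, alongside a barrier in free energy (low modes after Grimme, 1 M) above the reactant at its lowest located minimum at ωB97M-V/def2-TZVP//B3LYP-D3(BJ)/def2-SVP in the gas phase that comes to 46.6 kcal/mol.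

Where does the count start? The path has a minimum at its reactant end, and from that minimum the step shows a barrier in electronic energy above the minimum at the reactant end of the path at ωB97M-V/def2-TZVP//B3LYP-D3(BJ)/def2-SVP in the gas phase that comes to 46.5 kcal/mol.

Where does the step lead? The step carries a 5.7 kcal/mol reaction energy in electronic energy between the minima at the two ends of the path at B3LYP-D3(BJ)/def2-SVP in the gas phase. The path has a 4.0 kcal/mol reaction energy in electronic energy between the minima at the two ends of the path at ωB97M-V/def2-TZVP//B3LYP-D3(BJ)/def2-SVP in the gas phase.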